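What the forecaster could see was the pair of drawn structures, the list of bonds that change, and the question asked; what it could not see was any energy, any distance or any bond order from the calculation. The reaction as drawn is `N#C[C:2]1=[CH:5]CC[CH:8]=[CH:4]1.O=C[CH:9]=[CH2:1]>>N#C[C:2]1=[CH:4][C@H:8]2CC[C@@H:5]1[CH2:1][C@@H:9]2C=O`. In the naming used below, partner A is `N#C[C:2]1=[CH:5]CC[CH:8]=[CH:4]1`, which bears C2, C4, C5 and C8, and partner B is `[CH2:1]=[CH:9]C=O`, which bears C1 and C9. Within the six-membered ring of partner A, C5, C2, C4 and C8 make up a conjugated chain, and C2 bears the cyano group. In partner B, C1 is the methylene end and C9 carries the aldehyde group. C5-C1 forms and C8-C9 forms. C2-C4 rises to a double bond. C5-C2 drops to a single bond, C4-C8 drops to a single bond and C1-C9 drops to a single bond. The reacting atoms form a ring of six atoms at the saddle point, and the path considered is the exo one with the enal s-cis.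

On the barrier, the forecaster reasoned that both partners carry electron-withdrawing groups, so that the frontier orbitals would be poorly paired. It reasoned that a cyclic diene would otherwise react readily, and it expected the mismatch to keep the barrier moderately high. On the geometry, the forecaster argued that C1 should have the largest coefficient in the acceptor orbital of the enal and should be unhindered, so that its new bond would be the more advanced of the two. The forecaster thought that C9 would conjugate with the aldehyde it carries, so that its new bond should stay long. With one bond pictured as well along and the other as only starting, the forecaster judged that the transition state would be central.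

The geometry comes first in the calculation. The optimised saddle point, characterised by a single imaginary frequency of 411i cm-1, has C5-C1 at 2.07 Å at the transition state. The forecast of 2.15 Å for C5-C1 came out 0.08 Å too long, which counts as a hit. The second contact, between the ring and the carbon that carries the aldehyde group, appears with C8-C9 at 2.63 Å. For this distance, the forecast of 2.50 Å for C8-C9 came out 0.13 Å too short, which counts as a hit. At the far end of the path both contacts have become ordinary bonds, with C5-C1 at 1.55 Å at the product end of the path and C8-C9 at 1.57 Å.

The height of the saddle point needs a convention: the level is ωB97M-V/def2-TZVP//B3LYP-D3(BJ)/def2-SVP in the gas phase and the energies are given in enthalpy, unless something else is named; a barrier is counted from the separated molecules. A decomposition of the electronic barrier is available, and in it the 18.5 kcal/mol of electronic energy to distort partner A, the 9.9 kcal/mol of electronic energy to distort partner B and the electronic interaction energy of -19.1 kcal/mol between them add up to the barrier of 9.3 kcal/mol in electronic energy above the separated molecules at B3LYP-D3(BJ)/def2-SVP in the gas phase. The dependence on the functional and basis set is documented as well: the barrier in enthalpy above the separated molecules in the gas phase, always with the saddle point and the minima on both sides as optimised at B3LYP-D3(BJ)/def2-SVP, comes to 10.6 kcal/mol at B3LYP-D3(BJ)/def2-SVP, 9.1 kcal/mol at PBE0-D3(BJ)/def2-SVP, 15.7 kcal/mol at ωB97X-D/def2-SVP, 19.6 kcal/mol at ωB97X-D/def2-TZVP and 19.3 kcal/mol at ωB97M-V/def2-TZVP. On the product side the computation yields a reaction energy of -34.0 kcal/mol in enthalpy between the separate, relaxed molecules of the two sides at ωB97M-V/def2-TZVP//B3LYP-D3(BJ)/def2-SVP in the gas phase. The reference value for the climb is a barrier of 19.3 kcal/mol in enthalpy above the separated molecules at ωB97M-V/def2-TZVP//B3LYP-D3(BJ)/def2-SVP in the gas phase. Against that value, the blind forecast of 23.5 kcal/mol for the barrier in enthalpy above the separated molecules at ωB97M-V/def2-TZVP//B3LYP-D3(BJ)/def2-SVP in the gas phase came out 4.2 kcal/mol too high.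

What remains is how far the bonding has moved at the saddle point. A definition is needed here: by bond order is meant the Wiberg bond order in the IAO basis, by charge the IAO charge, at B3LYP-D3(BJ)/def2-SVP. By that measure, C5-C1 has covered 45% of the way to its product bond order at the transition state, and C8-C9 has covered 21% of the way to its product bond order. The bonds of the former diene and of the enal alkene show a bond order of 1.35 for C5-C2, a bond order of 1.57 for C4-C8 and a bond order of 1.45 for C1-C9, while the developing double bond shows a bond order of 1.28 for C2-C4. The two new bonds can also be averaged: on average the two forming bonds stand at 33% of their change in bond order. As to the position along the path, the blind forecast that the transition state would be central does not hold: this is an early transition state.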